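Let's begin with what our forecaster could see: the structures, the bonds that change, the named method and medium, and the question. It could not see a single number from the calculation. Here is the step, with the reacting atoms labelled: `N1([C:7](=[O:8])[O:2][C:5]([CH3:6])(C)C)C[C@]2(C[C@H](NC(c3[nH]c4ccc(cc4c3S(=O)(=O)c3cc(C)cc(c3)C)Cl)=O)C2)CC1>>O=S(c1cc(cc(c1)C)C)(=O)c1c([nH]c2c1cc(cc2)Cl)C(=O)N[C@H]1C[C@@]2(CCN(C2)[C:7](=[O:2])[OH:8])C1.C[C:5](=[CH2:6])C`.

Read left to right, the step is a loss of isobutene from a tert-butyl carbamate.

Read the reactant with me. O2 joins C7 to C5, O8 is the carbonyl oxygen on C7, and C7 also bears the ring nitrogen. H6 sits on C6, a methyl carbon attached to C5. What must change? O2-C5 breaks, C6-H6 breaks, and O8-H6 forms. In the products, C7-O8 becomes single, C7-O2 rises to a double bond, and C5-C6 becomes double.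

What would you reason from those drawings alone? The forecaster pictured O8 as an internal base pulling H6 from the methyl group. The forecaster reasoned that no outside acid or base is available in the gas phase. It reasoned that the charge separation must stay within the reacting atoms. The forecaster expected O2-C5 to stretch ahead of the hydrogen transfer because tertiary C5 should stabilise cationic character well. It pictured a tert-butyl cation-like fragment sitting on a carbamate-like anion. It expected C6-H6 to be stretched but unbroken at the saddle point. It expected the nitrogen lone pair to make O8 more basic than the carbonyl oxygen of a simple ester. That extra basicity should place the barrier slightly below that of a tert-butyl ester. The forecaster judged the remote sulfonyl indole and spirocyclic amide too remote to affect the electronics much.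

Now to the calculation: the measure is gas-phase electronic energy, from the minimum at the start of the path. The source of both geometries and energies is the neural network potential OrbMol v2. The potential was built to copy ωB97M-V in def2-TZVPD. A small network taught on like steps at the potential's target DFT level adjusted the electronic energies and left the geometries unchanged.

How high is the step? The reactant faces a 43.3 kcal/mol barrier. The blind forecast of 40.0 kcal/mol for the barrier was 3.3 kcal/mol too low. Across the step as drawn, the computation finds a 10.8 kcal/mol reaction energy, between the two end minima, the products staying together as one complex. The barrier belongs to one starting conformer.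

What about the geometry of the transition state? The bond orders are Wiberg values, taken from GFN2-xTB. Take the bond that forms. Here you find an O8-H6 separation of 1.36 Å at the saddle, set beside O8-H6 measuring 0.98 Å at the product end of the path. Next to those distances stands a bond order of 0.31 for O8-H6 at the transition state.

And around C7? You have a bond order of 1.32 for C7-O8 and a bond order of 1.39 for C7-O2. On the isobutene side comes a bond order of 1.35 for C5-C6.

Where does the carbon-oxygen bond that breaks stand? Its entry is a bond order of 0.25 for O2-C5. For its length you have O2-C5 measuring 1.46 Å at the path's reactant end and an O2-C5 distance of 2.11 Å at the transition state. The forecast of 2.40 Å for O2-C5 came out 0.29 Å too long.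

That leaves the methyl group. The bond that gives up H6 shows a bond order of 0.52 for C6-H6. Its length runs from a C6-H6 distance of 1.09 Å at the start of the path to a C6-H6 distance of 1.27 Å at the saddle. The guess of 1.30 Å for C6-H6 ended up 0.03 Å too long. The electronic energies include no zero-point energy, and a hydrogen moves in this step.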